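`N#C[C:2]#[N+:5][O-:4].CC(C)N(C)[C:8]#[N:7]`

We start at the board with the ring of five atoms in which the bonds change: C2, N5, O4, C8 and N7. Here is the reaction we are drawing: `N#C[C:2]#[N+:5][O-:4].CC(C)N(C)[C:8]#[N:7]>>CC(C)N(C)[c:8]1[o:4][n:5][c:2](C#N)[n:7]1`. As drawn, from left to right, this step is a 1,3-dipolar cycloaddition of a nitrile oxide to a cyano group. Let us read its two sides. On the left, C2 stands between a cyano group and N5, and N5 carries O4. In the partner, C8 is joined to N7 and to the nitrogen bearing the methyl and isopropyl groups. Two bonds form, C2-N7 and O4-C8, and on the right the five atoms stand in one ring, with N5 bonded to both C2 and O4.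

Now we want one number for this step, and we want to know what that number means. How high is the saddle point? From which starting point do we count it? What happens to it when we keep the structures and change the method?

We begin with a convention: energies are given in electronic energy at ωB97M-V/def2-TZVP//B3LYP-D3(BJ)/def2-SVP in the gas phase and a barrier is counted from the separated molecules, unless something else is named. For our saddle point, the calculation then finds a barrier of 11.5 kcal/mol at ωB97M-V/def2-TZVP//B3LYP-D3(BJ)/def2-SVP in the gas phase, in electronic energy, above the separated molecules. The two partners also form a complex at the reactant end of the path, and that minimum is a starting point of its own. From there, the same saddle point carries a barrier of 17.1 kcal/mol at ωB97M-V/def2-TZVP//B3LYP-D3(BJ)/def2-SVP in the gas phase, in electronic energy, above the complex of the two partners. We can set the two zeros side by side once more. Counted from the complex of the two partners the barrier in electronic energy at B3LYP-D3(BJ)/def2-SVP in the gas phase is 7.2 kcal/mol higher than counted from the separated molecules. The depth of the complex is no sharp number here: in a double-zeta basis close partners borrow each other's basis functions, and that lowers both the complex and the transition state by a few kcal/mol against the separated molecules.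

Next we leave the structures alone and turn to the method. One set of structures, the saddle point and the minima on both sides as optimised at B3LYP-D3(BJ)/def2-SVP, gives a barrier in electronic energy above the separated molecules in the gas phase of 8.8 kcal/mol at B3LYP-D3(BJ)/def2-SVP, 11.0 kcal/mol at B3LYP-D3(BJ)/def2-TZVP, 12.6 kcal/mol at M06-2X/6-311+G(d,p) and 11.5 kcal/mol at ωB97M-V/def2-TZVP. We write the shifts beside them, one at a time. With B3LYP-D3(BJ)/def2-SVP as the reference, B3LYP-D3(BJ)/def2-TZVP//B3LYP-D3(BJ)/def2-SVP gives a barrier, counted from the separated molecules, that is 2.2 kcal/mol higher, in electronic energy in the gas phase. With B3LYP-D3(BJ)/def2-SVP as the reference, M06-2X/6-311+G(d,p)//B3LYP-D3(BJ)/def2-SVP gives a barrier, counted from the separated molecules, that is 3.8 kcal/mol higher, in electronic energy in the gas phase.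

Where does the step lead? We finish at the ring on the right. The step has a -62.1 kcal/mol reaction energy at ωB97M-V/def2-TZVP//B3LYP-D3(BJ)/def2-SVP in the gas phase, in electronic energy, between the minima at the two ends of the path. It also has a -52.8 kcal/mol reaction energy at B3LYP-D3(BJ)/def2-SVP in the gas phase, in electronic energy, between the minima at the two ends of the path.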